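Read the drawing from the reacting atoms outward: `FC(F)(F)c1ccc(C[C:5]#[CH:3])cc1.C[S:8][OH:9]>>C[S@@:8]([C:5](Cc1ccc(C(F)(F)F)cc1)=[CH2:3])=[O:9]`. Partner A is `[CH:3]#[C:5]Cc1ccc(C(F)(F)F)cc1`, which bears C3 and C5, and partner B is `C[S:8][OH:9]`, which bears H9, S8 and O9. C3 is the end carbon of the triple bond and carries one hydrogen of its own. C5, at the inner end, carries a methylene group, and that group links it to a benzene ring with a trifluoromethyl group at the opposite ring position. S8 carries a methyl group and O9, and O9 carries H9.

As drawn, from left to right, this step is a syn addition of a sulfenic acid to an alkyne over five centres, giving the vinyl sulfoxide.

Which bonds change? Two bonds have to form, C3-H9 and C5-S8, and one has to break, O9-H9. C3-C5 is drawn triple on the left and double on the right, and S8-O9 goes from single to double. Can all of this happen on one passage, or does the path stop at an intermediate? The path runs in one stage.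

What does the crossing look like? The optimised saddle point has a single imaginary frequency of 850i cm-1. In the structure, the calculation finds C3-H9 at 1.45 Å and C5-S8 at 2.37 Å and O9-H9 at 1.16 Å at the transition state. For comparison, the ends of the path have O9-H9 at 0.97 Å at the reactant end of the path, then C3-H9 at 1.10 Å at the product end of the path and C5-S8 at 1.84 Å.

How far has each bond come? The bond orders are of Wiberg's kind, in the IAO basis and the charges are IAO charges, at B3LYP-D3(BJ)/def2-SVP. C3-H9 stands at 38% of its change in bond order at the transition state, and O9-H9 stands at 39% of its change in bond order. Along the path O9-H9 and C3-H9 change together. For the remaining new bond, C5-S8 stands at 46% of its change in bond order at the transition state.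

Where between the two ends does this structure lie? The three forming and breaking bonds have made 41% of their change in bond order on average, and the saddle point is central.

Which partner gives electrons on the way there? Partner B has given up 0.17 e of charge at the transition state, and partner A has taken up 0.17 e of charge at the transition state. At the sulfur, the charge runs from 0.32 e on S8 at the reactant end of the path to 0.62 e on S8 at the transition state. At the carbon receiving the hydrogen, it runs from -0.25 e on C3 at the reactant end of the path to -0.36 e on C3 at the transition state.

How high is the climb, and where does the step end? The level is PBE0-D3(BJ)/def2-SVP//B3LYP-D3(BJ)/def2-SVP in the gas phase and the energies are given in free energy (low modes after Grimme, 1 M), unless something else is named; a barrier is counted from the complex of the two partners. The crossing costs an 11.6 kcal/mol barrier in free energy (low modes after Grimme, 1 M) above the complex of the two partners at PBE0-D3(BJ)/def2-SVP//B3LYP-D3(BJ)/def2-SVP in the gas phase. The whole step comes out with a reaction energy of -18.4 kcal/mol in free energy (low modes after Grimme, 1 M) between the minima at the two ends of the path at PBE0-D3(BJ)/def2-SVP//B3LYP-D3(BJ)/def2-SVP in the gas phase.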